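`CC(C)/[CH:9]=[S+:5]/[O-:7].Clc1ccc([C:8]#[CH:4])cc1>>CC(C)[C@H:9]1[S:5][O:7][C:8](c2ccc(Cl)cc2)=[CH:4]1`

`CC(C)/[CH:9]=[S+:5]/[O-:7].CC(C)(C)[C:8]#[CH:4]>>CC(C)[C@H:9]1[S:5][O:7][C:8](C(C)(C)C)=[CH:4]1`

The two reactions drawn here belong to one class: read from left to right, each is a 1,3-dipolar cycloaddition of a sulfine (a thiocarbonyl oxide) to an alkyne.

The single change between the two structures is the group on C8 of the alkyne: the 4-chlorophenyl member carries a benzene ring with a chlorine atom para to the point of attachment, and the tert-butyl member carries a quaternary carbon with three methyl groups. C8 gains a bond in the reaction, so the changed group stands directly on a reacting atom. Everything else is common to the two reactions. The sulfine is the same molecule in each: C9 bears one hydrogen and an isopropyl group and is double-bonded to S5, which carries a formal positive charge and is bonded to O7, which carries a formal negative charge. The alkyne is terminal, with the triple bond C4-C8 and one hydrogen on C4. Two bonds form: C9-C4 joins the sulfine carbon to the terminal alkyne carbon, and O7-C8 joins the sulfine oxygen to the substituted alkyne carbon. As drawn, no bond breaks. C9-S5 drops to a single bond, C4-C8 drops to a double bond, and the product carries formal charges on neither S5 nor O7. Each product is a five-membered ring of C9, S5, O7, C8 and C4: one sulfur, one oxygen and three carbons. In it, C9 is a stereocentre bearing the isopropyl group, and C8 bears the changed group and is bonded to O7.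

Which barrier is the lower is said only for gaps over 1.0 kcal/mol; all barriers here are electronic energies in the gas phase; either member's barrier starts from the separated molecules; the geometries come from B3LYP-D3(BJ)/def2-SVP for both levels.

The barriers at M06-2X/def2-TZVP are 20.5 kcal/mol for the 4-chlorophenyl member and 19.9 kcal/mol for the tert-butyl member: 0.6 kcal/mol apart, and so too close to call.

At ωB97M-V/def2-TZVP one finds a barrier of 21.0 kcal/mol for the 4-chlorophenyl member and of 19.9 kcal/mol for the tert-butyl member: the tert-butyl member has the lower barrier, by 1.1 kcal/mol.

Set against M06-2X/def2-TZVP, ωB97M-V/def2-TZVP moves the 4-chlorophenyl member's barrier by +0.5 kcal/mol and the tert-butyl member's by 0.0 kcal/mol; the gap between the two, counted as the tert-butyl member's barrier less the 4-chlorophenyl member's, changes from -0.6 kcal/mol to -1.1 kcal/mol, by 0.5 kcal/mol.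

Among 566 counted pairs that 461 reactions of the class form, by size, the median move is 0.6 kcal/mol for a barrier and 0.2 kcal/mol for a gap, and eight gaps of ten move by 0.5 kcal/mol or less; the order that is called at M06-2X/def2-TZVP, in 259 pairs, stands at ωB97M-V/def2-TZVP in 251, is turned round in none and is too close to call in 8; this pair is among those counted.

When a further pair of the class is taken up, take the gap at M06-2X/def2-TZVP as the estimate of the gap at ωB97M-V/def2-TZVP, usually to within 0.5 kcal/mol; the barriers themselves move at least twice as far: 0.6 kcal/mol in the median against 0.2 kcal/mol; what is counted is what the change of level does to a pair's gap, not the error of either level.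

Here the gap moves by 0.5 kcal/mol, which is within the allowance of 0.5 kcal/mol; the order of the two is too close to call at M06-2X/def2-TZVP and called at ωB97M-V/def2-TZVP, with the tert-butyl member the lower.

How often such an estimate holds was counted on some computed cases of the class; for further cases it may hold less often.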